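One step, one molecule: `FC(F)(F)[C:4]#[N+:2][N-:8][CH:6]=[CH2:7]>>FC(F)(F)[C:4]1=[N:2][N:8]=[CH:6][CH2:7]1`. I start with the bonds. C4-C7 has to form. That is the one new bond in the drawing, and the drawing breaks none. Next I read the drawing bond by bond. C4-N2 stands triple on the left and double on the right. N8-C6 rises to a double bond. C6-C7 drops to a single bond. N2 is bonded to N8 on both sides of the arrow. Now the ends of the chain. C4 carries the trifluoromethyl group. C7 is the methylene end of the vinyl group. On the left, N2 carries the positive formal charge and N8 the negative one. On the right both charges are gone. C4 and C7 are the two ends of the chain, so the chain closes on itself. The step drawn here, read from left to right, is a 1,5-electrocyclisation of an N-vinyl nitrile imine. The drawn product holds a five-membered ring with two adjacent nitrogen atoms. The trifluoromethyl group stays on its carbon.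

I need a scale for what comes now. The level is B3LYP-D3(BJ)/def2-SVP in the gas phase and the energies are given in electronic energy, unless something else is named; a barrier is counted from the minimum at the reactant end of the path. By bond order is meant the Wiberg bond order in the IAO basis, by charge the IAO charge. At each point I read the energy, then the length and the bond order of C4-C7. That bond is the one I track.

I look at C4-C7 on the climb. 25% into the stretch of the path in which the bonds change, the electronic energy at B3LYP-D3(BJ)/def2-SVP in the gas phase stands at 17.6 kcal/mol above the minimum at the reactant end of the path; C4-C7 is 2.46 Å long (bond order 0.28). Where does the transition state lie? The transition state comes at 29% of the stretch of the path in which the bonds change. What does C4-C7 look like at that point? 29% into the stretch of the path in which the bonds change, the electronic energy at B3LYP-D3(BJ)/def2-SVP in the gas phase stands at 17.8 kcal/mol above the minimum at the reactant end of the path; C4-C7 is 2.41 Å long (bond order 0.33). How far has the bond change come there? Judged by how far the bond change has come at the transition state, 26% (under 40% early, over 60% late), the transition state is early; the per cent of the stretch says where it lies on the way, which is another measure. And how high is the barrier? I get a 17.8 kcal/mol barrier in electronic energy above the minimum at the reactant end of the path at B3LYP-D3(BJ)/def2-SVP in the gas phase. Beside it stands a 14.3 kcal/mol barrier in electronic energy above the minimum at the reactant end of the path at ωB97M-V/def2-TZVP//B3LYP-D3(BJ)/def2-SVP in the gas phase.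

I note the form of the path as a whole. Along the path the bonds change in one stage. Where on the path does C4-C7 reach the midpoint of its change? C4-C7 is half changed at 48% of the stretch of the path in which the bonds change. I go on along the path and look at C4-C7 again. 75% into the stretch of the path in which the bonds change, the electronic energy at B3LYP-D3(BJ)/def2-SVP in the gas phase stands at 4.9 kcal/mol below the minimum at the reactant end of the path; C4-C7 is 1.90 Å long (bond order 0.83). One caution: the point at 75% of that stretch is not the path's end: its energy stands 36.1 kcal/mol above the minimum at the product end of the path. The step carries a -41.0 kcal/mol reaction energy in electronic energy between the minima at the two ends of the path at B3LYP-D3(BJ)/def2-SVP in the gas phase. This step's reaction energy is better taken from ωB97M-V/def2-TZVP, which on the same geometries gives -53.2 kcal/mol.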